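Start with the ester `C/[C:8](=[CH:5]/[C:9](=[O:7])C(F)(F)F)[O:3][C:4](=O)CC#N` as drawn. A methyl group sits on C8, a trifluoromethyl group sits on C9, and C5 between them carries one hydrogen. O3 links C8 to the acyl carbon C4, and O7 is the carbonyl oxygen on C9. In the product `C[C:8](=[O:3])/[CH:5]=[C:9](\[O:7][C:4](=O)CC#N)C(F)(F)F`, C4 is attached to O7: O7-C4 forms and O3-C4 breaks.

The partner in the comparison is `C/[C:8](=[CH:5]/[C:9](=[O:7])C(F)(F)F)[O:3][C:4](=O)c1ccccc1F`. The one change is the group on C4, cyanomethyl in the first member and 2-fluorophenyl in the second. It stands directly on the atom that trades one oxygen for the other.

What should this change do to the barrier? The forecaster reasoned that the height would depend mainly on how electrophilic C4 is. It reasoned that the 2-fluorophenyl ring would conjugate with the ester carbonyl and that pyramidalizing C4 would give up this conjugation. The forecaster argued that the cyano group would withdraw by induction and have no conjugation to lose. It expected C4 to be more electrophilic in that member. The forecaster expected the cyanomethyl member to have the lower barrier and gave a figure for the gap.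

Unless something else is named, an energy here is an electronic energy at ωB97M-V/def2-TZVP on geometries from B3LYP-D3(BJ)/def2-SVP in the gas phase, and a barrier is counted from the reactant at its lowest located minimum. The blind forecast that the cyanomethyl member would have the lower barrier holds: the barrier in electronic energy above the reactant at its lowest located minimum at ωB97M-V/def2-TZVP//B3LYP-D3(BJ)/def2-SVP in the gas phase for the 2-fluorophenyl member, 16.2 kcal/mol, is higher than that for the cyanomethyl member, 14.3 kcal/mol. On the size of the gap, the blind forecast of 3.0 kcal/mol for the gap by which the cyanomethyl member would lie below the other, both barriers taken in electronic energy above the reactant at its lowest located minimum at ωB97M-V/def2-TZVP//B3LYP-D3(BJ)/def2-SVP in the gas phase, came out 1.1 kcal/mol too large, which counts as a hit. With the group on C4 as the one change, the barrier in electronic energy above the reactant at its lowest located minimum at ωB97M-V/def2-TZVP//B3LYP-D3(BJ)/def2-SVP in the gas phase of the cyanomethyl member lies 1.9 kcal/mol below that of the 2-fluorophenyl member.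

What happens at the atom that carries the changed group, in O7-C4 and O3-C4? The bond orders are of Wiberg's kind, in the IAO basis and the charges are IAO charges, at B3LYP-D3(BJ)/def2-SVP. The two members are about the same in the mean share of their change in bond order that the two forming and breaking bonds have made, the charge on O7, the charge on O3 and the charge on C4, all at the transition state.

Where on the path does the saddle point stand? The transition state is central in both members.

How evenly do the bonds change? The synchronicity at the transition state of the cyanomethyl member, 1.00, is larger than that at the transition state of the 2-fluorophenyl member, 0.93.

Where does the step end? The reaction energy in electronic energy between the separate, relaxed molecules of the two sides at ωB97M-V/def2-TZVP//B3LYP-D3(BJ)/def2-SVP in the gas phase for the 2-fluorophenyl member, 0.3 kcal/mol, and that for the cyanomethyl member, 0.7 kcal/mol, are about the same.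

A second pair of barriers stands beside the first: the barrier in electronic energy above the reactant at its lowest located minimum at B3LYP-D3(BJ)/def2-SVP in the gas phase for the cyanomethyl member, 12.3 kcal/mol, is lower than that for the 2-fluorophenyl member, 13.8 kcal/mol.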